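Student: How does `N#Cc1ccc([C@H:3]([F:1])[CH2:2][SiH3:7])cc1>>N#Cc1ccc([CH:3]=[CH2:2])cc1.[F:1][SiH3:7]` run, bond by bond?

Tutor: Let's start with what the drawing shows. C3 carries F1, one hydrogen and a benzene ring with a cyano group para to it. Its neighbour C2 is a methylene carbon bonded to Si7, and Si7 carries three hydrogens. F1 and Si7 sit on adjacent carbons. Reading the two sides against each other, Si7-F1 forms, Si7-C2 and C3-F1 break, and C2-C3 rises to a double bond. As drawn, from left to right, this step is a four-centre beta-elimination of a 2-substituted ethylsilane.

What would one predict from this alone? The forecaster reasoned that silicon would attract fluorine strongly and accept a fifth ligand. It reasoned that the cyano-bearing ring would give poor support to positive charge at C3, so C3-F1 should resist breaking until F1 had engaged Si7. The forecaster expected Si7-F1 to change before C3-F1. It expected the path to run in two stages, with fluorine bridging to silicon in the first and C3-F1 and Si7-C2 giving way in the second. The transition state would then be late, with C3-F1 largely broken. The forecaster reasoned that the barrier would reflect the cost of breaking a strong carbon-fluorine bond, offset by the strength of the forming silicon-fluorine bond.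

Now to the calculation. Unless the sentence names something else, read every energy as electronic energy at B3LYP-D3(BJ)/def2-SVP in the gas phase and every barrier as measured from the minimum at the reactant end of the path. The charges are IAO charges and the bond orders are of Wiberg's kind, in the IAO basis. Keep your eye on Si7-F1, Si7-C2 and C3-F1. In the calculation, at 3% of the stretch of the path in which the bonds change, the electronic energy at B3LYP-D3(BJ)/def2-SVP in the gas phase is 7.1 kcal/mol above the minimum at the reactant end of the path, with Si7-F1 at 2.47 Å (bond order 0.06), Si7-C2 at 1.91 Å (0.89), C3-F1 at 1.43 Å (0.81).

Where does the transition state lie? The transition state lies at 53% of the stretch of the path in which the bonds change. On its position, the blind forecast that the transition state would be late does not hold: early or late is judged here by the bond orders: on average the three forming and breaking bonds have come 51% of their way at the transition state (early under 40%, late over 60%), which makes it central; the place on the way, in per cent of the stretch, is a second measure.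

How high does it stand? The calculation gives a barrier that comes to 31.1 kcal/mol above the minimum at the reactant end of the path, in electronic energy at ωB97M-V/def2-TZVP//B3LYP-D3(BJ)/def2-SVP in the gas phase. Beside it stands a barrier that comes to 32.9 kcal/mol above the minimum at the reactant end of the path, in electronic energy at B3LYP-D3(BJ)/def2-SVP in the gas phase. The blind forecast of 32.0 kcal/mol for the barrier in electronic energy above the minimum at the reactant end of the path at B3LYP-D3(BJ)/def2-SVP in the gas phase came out 0.9 kcal/mol too low, which counts as a hit.

Do the bonds change together or one after the other? Along the path Si7-C2 lags behind C3-F1. Bond by bond, C3-F1 has made half of its change by 45% of the stretch of the path in which the bonds change, and Si7-C2 has made half of its change by 60% of that stretch. For the forming bond, Si7-F1 has made half of its change by 53% of that stretch. The blind forecast that Si7-F1 would change before C3-F1 along the path has the numbers leaning against it: they put C3-F1 ahead, though not by enough on every measure for a firm call. Regarding the shape of the path, the forecast that the path would run in two stages does not hold: along the path the bonds change in one stage.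

Read Si7-F1, Si7-C2 and C3-F1 once more. At 98% of the stretch of the path in which the bonds change, the electronic energy at B3LYP-D3(BJ)/def2-SVP in the gas phase is 4.0 kcal/mol above the minimum at the reactant end of the path, with Si7-F1 at 1.65 Å (bond order 0.67), Si7-C2 at 2.62 Å (0.10), C3-F1 at 2.37 Å (0.02). The point at 98% of that stretch is not the path's end: its energy stands 19.8 kcal/mol above the minimum at the product end of the path. The step has a -15.8 kcal/mol reaction energy between the minima at the two ends of the path, in electronic energy at B3LYP-D3(BJ)/def2-SVP in the gas phase.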